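Let us put the two open chains side by side: `C[C:1](=[CH:2]\N)/[C:9](N)=[CH:7]\O` and `C[C:1](=[CH:2]\N)/[C:9](N)=[CH:7]\N`. We read off four carbons in a row, C2, C1, C9 and C7. C1 carries a methyl group, C9 an amino group, and the chain end C2 another amino group. The one thing that varies is the group on the other chain end, C7: hydroxy in one member, amino in the other. C7 is itself a reacting atom. C7-C2 forms, and a ring of four atoms closes; for the hydroxy member the whole step is `C[C:1](=[CH:2]\N)/[C:9](N)=[CH:7]\O>>C[C:1]1=[C:9](N)[CH:7](O)[CH:2]1N`. In the drawing C9-C7 drops to a single bond, C1-C2 drops to a single bond, and C9-C1 rises to a double bond.

What would one say from the structures alone? The forecaster reasoned that a lone pair on the group at C7 should support the transition state while that carbon turns toward its new partner, and that nitrogen should do this better than oxygen. It reasoned that the amino group would also steady the open chain better, so that some of the advantage should be paid back at the start. The forecaster thought that oxygen would in addition pull on C7 through the single bond, to the cost of the transition state. On balance it expected the effect at the transition state to outweigh the one in the reactant.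

Now we need energies, and their convention: barriers are counted from the minimum at the reactant end of the path; unless something else is named they are given in electronic energy, in the gas phase, at ωB97M-V/def2-TZVP//B3LYP-D3(BJ)/def2-SVP. On which member sits where: the blind forecast that the amino member would have the lower barrier holds: the barrier in electronic energy above the minimum at the reactant end of the path at ωB97M-V/def2-TZVP//B3LYP-D3(BJ)/def2-SVP in the gas phase for the hydroxy member, 37.8 kcal/mol, is higher than that for the amino member, 36.5 kcal/mol. For the pair the calculation gives that the barrier in electronic energy above the minimum at the reactant end of the path at ωB97M-V/def2-TZVP//B3LYP-D3(BJ)/def2-SVP in the gas phase of the hydroxy member lies 1.3 kcal/mol above that of the amino member. On the size of that gap: the blind forecast of 2.0 kcal/mol for the gap by which the amino member would lie below the other, both barriers taken in electronic energy above the minimum at the reactant end of the path at ωB97M-V/def2-TZVP//B3LYP-D3(BJ)/def2-SVP in the gas phase, came out 0.7 kcal/mol too large, which counts as a hit.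

The group stands on C7. The bond to ask about is C7-C2. One note beforehand: bond orders are Wiberg bond orders in the IAO basis, at B3LYP-D3(BJ)/def2-SVP. The calculation gives that the share of its change in bond order that C7-C2 has made at the transition state of the amino member, 47%, and that at the transition state of the hydroxy member, 47%, are about the same. As for the place of the saddle point along the path, the transition state is central in both members. Where does each step end? According to the calculation, the reaction energy in electronic energy between the minima at the two ends of the path at ωB97M-V/def2-TZVP//B3LYP-D3(BJ)/def2-SVP in the gas phase for the amino member, 2.4 kcal/mol, is higher than that for the hydroxy member, 0.1 kcal/mol.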